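Start with what sits at the reacting carbons: in ketene, `O=[C:6]=[CH2:8]`, the end carbon C8 carries two hydrogens, and in chloroketene, `O=[C:4]=[CH:1]Cl`, the end carbon C1 carries one hydrogen and one chlorine, while C6 and C4 are the central ketene carbons, each bonded to oxygen. The product as drawn is `O=[C:6]1[CH2:8][C:4](=O)[C@@H:1]1Cl`. As drawn, from left to right, this step is a [2+2] cycloaddition of two ketenes to a cyclobutane-1,3-dione.

The product is a four-membered carbon ring with two ketone groups across the ring from each other and a chlorine on one ring carbon. C8-C4 is a new bond, joining the methylene end of ketene to the central carbon of chloroketene. C6-C1 is the other new bond, joining the central carbon of ketene to the chlorine-bearing end of chloroketene. The carbon-carbon double bonds of the ketenes are gone: C8-C6 drops to a single bond, and C1-C4 drops to a single bond. C8 is now a ring methylene between C6 and C4. C1 stands between the same two carbonyl carbons and is drawn with a stereo mark, but is not a stereocentre, as its two ring branches are identical.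

Both levels are run on one set of geometries, from B3LYP-D3(BJ)/def2-SVP; a reaction energy is the difference between the separate, relaxed molecules of the two sides; electronic energies in the gas phase are used throughout. The reaction energy of this step is -24.8 kcal/mol at B3LYP/def2-SVP, -29.1 kcal/mol at B3LYP-D3(BJ)/def2-SVP; that is a shift of -4.3 kcal/mol. Among the 52 steps counted for this class, shifts run from -7.9 kcal/mol to -5.2 kcal/mol in eight cases of ten, with a median of -7.3 kcal/mol; not among those counted, this step lies over that span. For a further step in this class, take 7.3 kcal/mol off its reaction energy at B3LYP/def2-SVP to estimate the one at B3LYP-D3(BJ)/def2-SVP, usually to within 2.1 kcal/mol, as far as that span reaches from the median; the margin is on the shift between the two levels alone, not on how accurate either level is. Applied to this step, the rule turns -24.8 kcal/mol into -32.1 kcal/mol (less 7.3 kcal/mol), against -29.1 kcal/mol at B3LYP-D3(BJ)/def2-SVP; 3.0 kcal/mol apart, outside the margin.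

How often such an estimate holds was counted on some computed cases of the class; for further cases it may hold less often.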